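`[H]/[N:4]=[C:7](\C)C[CH2:5][C:1](C)(C)[NH2:9]`

Look at the ring of atoms in which the bonds change: at the saddle point the reacting atoms form a ring of six, and you can trace it as H9, N4, C7, C5, C1 and N9. The starting molecule is `[H]/[N:4]=[C:7](\C)C[CH2:5][C:1](C)(C)[NH2:9]`. You see an imine at one end of the chain, with N4 doubly bonded to C7, and an amino group at the other end, where N9 carries H9 and sits on C1.

What has to happen? The N9-H9 bond breaks and the N4-H9 bond forms, so the hydrogen passes from one nitrogen to the other. C1-C5 breaks, and the chain falls into two molecules. C5-C7 forms, and that closes a three-membered carbon ring in `C[C:7]1([NH2:4])C[CH2:5]1`. C1-N9 rises to a double bond in the other fragment, `C[C:1](C)=[NH:9]`, while C7-N4 drops to a single bond.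

The saddle point and the minima on both sides of it were optimised at B3LYP-D3(BJ)/def2-SVP; every other level here is a single point on those geometries. Now you need a convention for the energies: what follows is electronic energy at B3LYP-D3(BJ)/def2-SVP in the gas phase wherever nothing else is named, with each barrier counted from the minimum at the reactant end of the path.

How much does the barrier of this step depend on the level you name with it? Take the shifts before the barriers. For the first of the other two levels, going from B3LYP-D3(BJ)/def2-SVP to M06-2X/def2-TZVP//B3LYP-D3(BJ)/def2-SVP, in electronic energy in the gas phase, raises the barrier, counted from the minimum at the reactant end of the path, by 7.3 kcal/mol. And for the second? There, going from B3LYP-D3(BJ)/def2-SVP to ωB97M-V/def2-TZVP//B3LYP-D3(BJ)/def2-SVP, in electronic energy in the gas phase, raises the barrier, counted from the minimum at the reactant end of the path, by 8.0 kcal/mol.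

What are the barriers themselves, in the same order of levels? In the calculation, on the geometries optimised at B3LYP-D3(BJ)/def2-SVP, the saddle point's and those of the minima on both sides, the barrier in electronic energy above the minimum at the reactant end of the path in the gas phase comes to 65.3 kcal/mol at B3LYP-D3(BJ)/def2-SVP, 72.6 kcal/mol at M06-2X/def2-TZVP and 73.3 kcal/mol at ωB97M-V/def2-TZVP.

That leaves the reaction energy, from the chain to the two fragments. With the geometry's own level you get a reaction energy in electronic energy between the minima at the two ends of the path at B3LYP-D3(BJ)/def2-SVP in the gas phase that comes to 24.5 kcal/mol. The next level yields a reaction energy in electronic energy between the minima at the two ends of the path at M06-2X/def2-TZVP//B3LYP-D3(BJ)/def2-SVP in the gas phase that comes to 23.5 kcal/mol. The third level completes the set with a reaction energy in electronic energy between the minima at the two ends of the path at ωB97M-V/def2-TZVP//B3LYP-D3(BJ)/def2-SVP in the gas phase that comes to 25.0 kcal/mol.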